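`C[C:8](C)=[N+:7]=[N-:3].CS(=O)(=O)/[CH:1]=[CH:4]/C`

Let us put the bonds on the board. C8-C1 forms and N3-C4 forms. Those are the two new bonds, and everything else on the board is there to serve them.

The partners are `C[C:8](C)=[N+:7]=[N-:3]` and `CS(=O)(=O)/[CH:1]=[CH:4]/C`. In the diazo compound, C8 carries two methyl groups and is drawn with a double bond to N7, which bears the formal positive charge; N3, at the end of the chain, bears the formal negative charge. In the alkene, C1 carries the methylsulfonyl group and C4 carries a methyl group, and the two are joined by a double bond. The product is `CS(=O)(=O)[C@@H:1]1[C:8](C)(C)[N:7]=[N:3][C@H:4]1C`. We read its ring around: C1, C8, N7, N3, C4 and back to C1, so it is a five-membered ring. In the product drawing C8-N7 drops to a single bond, and C1-C4 drops to a single bond as well, while the two nitrogen atoms still share a double bond.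

What do we want to know? How high is the climb? Where on the path does the transition state lie? How do the two new bonds share the path between them? And does the path run through in a single sweep or in separate parts?

Two conventions, so that we all speak the same language. For the bonds, by bond order is meant the Wiberg bond order in the IAO basis, by charge the IAO charge. For the energies, unless something else is named, an energy here is an electronic energy at B3LYP-D3(BJ)/def2-SVP in the gas phase, and a barrier is counted from the complex of the two partners.

Now we walk from the reactant end. We watch the two gaps between the partners, the carbon-carbon one and the nitrogen-carbon one, and we watch the energy beside them. In the calculation, at 27% of the stretch of the path in which the bonds change the electronic energy at B3LYP-D3(BJ)/def2-SVP in the gas phase is 9.6 kcal/mol above the complex of the two partners, with C8-C1 at 2.54 Å (bond order 0.15), N3-C4 at 2.32 Å (0.18).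

Next we look for the top. The computed path tells us that the transition state comes at 46% of the stretch of the path in which the bonds change. As for its character, judged by how far the bond changes have come, the transition state is early. The summit of this path stands for a barrier in electronic energy above the complex of the two partners at B3LYP-D3(BJ)/def2-SVP in the gas phase that comes to 12.3 kcal/mol. On the same geometries we also have a barrier in electronic energy above the complex of the two partners at ωB97M-V/def2-TZVP//B3LYP-D3(BJ)/def2-SVP in the gas phase that comes to 13.3 kcal/mol.

Past the top, the question on the two new bonds comes up. For the carbon-carbon bond, C8-C1 is half changed at 58% of the stretch of the path in which the bonds change. For the nitrogen-carbon bond, N3-C4 is half changed at 56% of that stretch. On the shape of the whole, the path has a single stage.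

What remains is the product end. There we look at the ring once more, at the same two contacts that we have followed all along, and at where the energy stands relative to our starting complex. Close to the end of the walk, at 98% of the stretch of the path in which the bonds change the electronic energy at B3LYP-D3(BJ)/def2-SVP in the gas phase is 16.2 kcal/mol below the complex of the two partners, with C8-C1 at 1.72 Å (bond order 0.88), N3-C4 at 1.56 Å (0.92).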